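The question is how high the barrier of this step stands, and how the number depends on where the count starts, on the level of theory and on the medium.

In `C[Si](C)(C)[C-:7]([C:6](C)=[CH2:2])[N+:3](C)=[CH2:1]>>C[Si](C)(C)[C:7]1=[C:6](C)[CH2:2][CH2:1][N:3]1C`, C1-C2 is the one bond to be made, and no bond is broken. N3-C1 drops to a single bond, C6-C2 drops to a single bond, and C7-C6 rises to a double bond. As drawn, the reactant is an open chain: C7 bears the formal negative charge and the trimethylsilyl group, N3 bears the formal positive charge and a methyl group, and C6 bears the other methyl group. The chain C1, N3, C7, C6, C2 links the two methylene ends, so joining them closes a ring. The product has a five-membered ring with one nitrogen, and it carries no formal charges. As drawn, from left to right, this step is a 1,5-electrocyclisation of a C-vinyl azomethine ylide.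

Three things stay open. How high does the saddle point stand? From which minimum is it counted? How far do the level and the medium move it?

A barrier needs a convention, and here energies are given in electronic energy at ωB97M-V/def2-TZVP//B3LYP-D3(BJ)/def2-SVP in the gas phase and a barrier is counted from the reactant at its lowest located minimum, unless something else is named. The step has a 10.4 kcal/mol barrier at ωB97M-V/def2-TZVP//B3LYP-D3(BJ)/def2-SVP in the gas phase, in electronic energy, above the reactant at its lowest located minimum.

The reactant at its lowest located minimum is one starting point of the count. The minimum at the reactant end of the path is a starting point of its own. The same saddle point then carries a 4.0 kcal/mol barrier at ωB97M-V/def2-TZVP//B3LYP-D3(BJ)/def2-SVP in the gas phase, in electronic energy, above the minimum at the reactant end of the path.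

Now the level of theory. Keeping the structures of the saddle point and of the minima on both sides as B3LYP-D3(BJ)/def2-SVP gave them, the barrier in electronic energy above the reactant at its lowest located minimum in the gas phase is 9.9 kcal/mol at B3LYP-D3(BJ)/def2-SVP, 9.9 kcal/mol at B3LYP-D3(BJ)/6-31G(d), 10.4 kcal/mol at B3LYP-D3(BJ)/def2-TZVP, 9.2 kcal/mol at PBE0-D3(BJ)/def2-SVP and 10.4 kcal/mol at ωB97M-V/def2-TZVP. Each value can then be set against the level that supplied the geometries. For the first change of basis set, from B3LYP-D3(BJ)/def2-SVP to B3LYP-D3(BJ)/6-31G(d)//B3LYP-D3(BJ)/def2-SVP the barrier, counted from the reactant at its lowest located minimum, moves by 0.0 kcal/mol: the two values count as about the same; both barriers are in electronic energy in the gas phase. For the second, with B3LYP-D3(BJ)/def2-SVP as the reference, B3LYP-D3(BJ)/def2-TZVP//B3LYP-D3(BJ)/def2-SVP moves the barrier, counted from the reactant at its lowest located minimum, by no more than 0.5 kcal/mol, in electronic energy in the gas phase: the two values count as about the same. For the change of functional, with B3LYP-D3(BJ)/def2-SVP as the reference, PBE0-D3(BJ)/def2-SVP//B3LYP-D3(BJ)/def2-SVP moves the barrier, counted from the reactant at its lowest located minimum, by no more than 0.7 kcal/mol, in electronic energy in the gas phase: the two values count as about the same.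

What does a continuum medium do? Two solvents come with two models each. At B3LYP-D3(BJ)/def2-SVP, in electronic energy, a conductor-like polarizable continuum model of acetonitrile in place of the gas phase moves the barrier, counted from the reactant at its lowest located minimum, by 0.5 kcal/mol: the two values count as about the same. For the second model of that solvent, at B3LYP-D3(BJ)/def2-SVP, in electronic energy, the SMD (solvation model based on density) continuum model of acetonitrile in place of the gas phase lowers the barrier, counted from the reactant at its lowest located minimum, by 1.2 kcal/mol. The other solvent comes next, and at B3LYP-D3(BJ)/def2-SVP, in electronic energy, a conductor-like polarizable continuum model of toluene in place of the gas phase moves the barrier, counted from the reactant at its lowest located minimum, by 0.3 kcal/mol: the two values count as about the same. For its second model, at B3LYP-D3(BJ)/def2-SVP, in electronic energy, the SMD (solvation model based on density) continuum model of toluene in place of the gas phase moves the barrier, counted from the reactant at its lowest located minimum, by 0.7 kcal/mol: the two values count as about the same.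

Where does the step lead? The path shows a -47.2 kcal/mol reaction energy at B3LYP-D3(BJ)/def2-SVP in the gas phase, in electronic energy, between the minima at the two ends of the path. The step has a -52.5 kcal/mol reaction energy at ωB97M-V/def2-TZVP//B3LYP-D3(BJ)/def2-SVP in the gas phase, in electronic energy, between the minima at the two ends of the path.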